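`C[C@@H:4]1[CH2:5][C:6](c2cccnc2)=[N:2]1`

A methyl group and one hydrogen sit on C4, a pyridine ring sits on C6, and C5, next to both, carries two hydrogens, in the reaction `C[C@@H:4]1[CH2:5][C:6](c2cccnc2)=[N:2]1>>C/[CH:4]=[N:2]\[C:6](c1cccnc1)=[CH2:5]`. As drawn, from left to right, this step is a four-electron ring opening of a 1-azetine. The reactant `C[C@@H:4]1[CH2:5][C:6](c2cccnc2)=[N:2]1` is a four-membered ring of C4, C5, C6 and N2, drawn with a double bond from C6 to N2 and single bonds along the other three sides. C4 is a stereocentre as drawn: it bears the methyl group, one hydrogen, N2 and C5. C6 bears no hydrogen. Its substituent is the pyridine ring, attached through a carbon with one further carbon between it and the pyridine nitrogen, and none of the bonds of that ring changes. N2 carries no substituent and no formal charge, and the molecule as drawn is neutral. Four bonds change, all of them within the four-membered ring. No hydrogen moves, and no atom enters or leaves. C5-C4 breaks. C5-C6 rises to a double bond. N2-C4 rises to a double bond. C6-N2 drops to a single bond. The product `[CH2:5]=[C:6](/[N:2]=[CH:4]\C)c1cccnc1` is an open-chain isomer of the reactant, with its two new double bonds joined through N2 along the chain C4, N2, C6, C5. The stereocentre at C4 is gone, C5 is now a methylene end, and the methyl group and C6 are drawn on the same side of N2-C4. In this class one molecule passes through the saddle point; level, geometries and harmonic frequencies: B3LYP-D3(BJ)/def2-SVP, gas phase; both barriers count from the reactant at its lowest located minimum. Added here is the change in zero-point energy, the energy that a molecule's vibrations keep even at absolute zero. In electronic energy 38.2 kcal/mol, with zero-point energy 36.4 kcal/mol: this reaction's correction comes to -1.8 kcal/mol. Four in five of 329 counted reactions of the class show a correction from -2.1 kcal/mol to -1.5 kcal/mol, median -1.8 kcal/mol. Taking 1.8 kcal/mol off the electronic barrier of each of these reactions gave the one with zero-point energy to within 0.3 kcal/mol in at least four cases in five: the margin to keep. Here: 36.4 kcal/mol with the median correction, 36.4 kcal/mol by the calculation: 0.0 kcal/mol apart, inside the margin.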